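Two bonds have to break in `COC(=O)c1ccc([C@:5]2(C)[CH2:8][C:1](=O)[O:9]2)cc1>>COC(=O)c1ccc([C:5](C)=[CH2:8])cc1.O=[C:1]=[O:9]`: C8-C1 and C5-O9. Nothing has to be made between atoms that start apart, and that is what I notice straight away on this drawing. Two links that already exist gain a second bond instead: C8-C5 rises to a double bond, and O9-C1 rises to a double bond.

Now the starting material. It is a beta-lactone, a ring of four atoms running C5, C8, C1, O9 and back to C5. C1 is the carbonyl carbon and keeps its carbonyl oxygen. O9 is the ring oxygen of the lactone. C8 is a methylene carbon that links C5 and C1. C5 is a quaternary carbon carrying a methyl group, O9, C8 and an aryl ring, and that aryl ring has a methyl ester at its para position.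

Cut the ring at C8-C1 and C5-O9 and it falls into two fragments of two ring atoms each. C5 and C8 stay bonded and become the alkene `[CH2:8]=[C:5](C)c1ccc(C(=O)OC)cc1`, with a methylene end at C8. C1 and O9 stay bonded, keep the carbonyl oxygen and leave as carbon dioxide, `O=[C:1]=[O:9]`. Counting hydrogens as neighbours, every ring atom loses one neighbour: C5 goes from four to three, C8 from four to three, C1 from three to two and O9 from two to one. C5 is a stereocentre in the lactone and is no longer one in the alkene. The methyl ester and the aryl ring stay as drawn on both sides, and the whole change is one molecule going to two, with no reagent on either side of the arrow.

What I want from the calculation is the height of the barrier to this one step.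

Energies are electronic, at B3LYP-D3(BJ)/def2-SVP; the barrier is counted from the minimum at the reactant end of the path; each number in a solvent rests on single points at the gas-phase geometries and is set against the gas phase; 0.5 kcal/mol or less counts as about the same. The calculation gives this step a barrier of 32.5 kcal/mol in the gas phase. For acetonitrile, the conductor-like model lowers the barrier by 5.1 kcal/mol; SMD lowers it by 4.5 kcal/mol. For toluene, the conductor-like model lowers the barrier by 2.7 kcal/mol; SMD lowers it by 2.2 kcal/mol. In the conductor-like model the barrier comes out 2.4 kcal/mol lower in acetonitrile than in toluene. The charges are IAO charges. The labelled atoms are C5, the carbon bearing the methyl group and the aryl ring, C8, the methylene carbon, C1, the carbonyl carbon, and O9, the ring oxygen; at them C8-C1 and C5-O9 break, and C8-C5 and O9-C1 each rise to a double bond. The labelled atoms bear 0.26 e more charge, whatever its sign, at the transition state than at the reactant end of the path. Of every 100 steps computed alike whose labelled atoms bear over 0.10 e more charge, signs aside, at the transition state, acetonitrile in the conductor-like model lowers the barrier in 64, leaves it about the same in 20 and raises it in 16: this step is one of the 64 with the lower barrier; in SMD acetonitrile lowers this step's barrier.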